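Which bonds change in `C[CH2:5]C.CN[CH:3](C)[CH:9]=O>>CN[CH2:3]C.C[CH:5](C)[CH:9]=O`, and how high is the barrier of this step?

C3-H5 and C5-C9 have to be made, and C5-H5 and C9-C3 have to be broken. In this step a carbon-carbon bond forms, a carbon-hydrogen bond forms, a carbon-carbon bond breaks and a carbon-hydrogen bond breaks; the steps of its class, steps that start from two molecules, taken from a public data set and computed anew, all share this pattern of bonds between the same elements. The class takes in which changing bonds share an atom and leaves out all else in a structure; in size the members go up to 10 non-hydrogen atoms.

Let us look at what carries these four bonds. One molecule is propane, whose central carbon C5 bears two methyl groups, the hydrogen H5 and one further hydrogen. The other is an amino aldehyde. Its carbon C3 bears a methylamino group, a methyl group, one hydrogen and the aldehyde carbon C9, and C9 bears a doubly bonded oxygen and one hydrogen. Nitrogen and oxygen stand only in this second molecule, the nitrogen on C3 and the oxygen on C9, whereas C5 has carbon and hydrogen neighbours alone. Three of the four reacting atoms are carbons, and the fourth is the hydrogen H5. At the saddle point C3, H5, C5 and C9 form a ring of four atoms. In the products, C3 bears the former H5 where it bore the aldehyde carbon, which leaves an ethyl group on the nitrogen of ethylmethylamine. C5 now bears the aldehyde group where it bore H5, and that molecule is isobutyraldehyde.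

Both barriers count from the separated molecules, at B3LYP-D3(BJ)/def2-SVP in the gas phase, with geometries and harmonic frequencies of that level; in this class two molecules meet at the saddle point. Vibrations keep half a quantum each even at absolute zero: the zero-point energy; its change on the way to the saddle point goes into the barrier. A correction of -1.8 kcal/mol leads from this step's barrier of 75.8 kcal/mol in electronic energy to 74.0 kcal/mol with zero-point energy. -1.5 kcal/mol is the median correction over 85 of the class's steps, and -2.5 kcal/mol to -0.6 kcal/mol holds four in five of them; the step told here lies inside that range. The rule to carry over: electronic barrier less 1.5 kcal/mol gives the barrier with zero-point energy, within 1.0 kcal/mol for at least four in five counted steps. Applied here the rule yields 74.3 kcal/mol, the calculation 74.0 kcal/mol; that leaves 0.3 kcal/mol, which is inside the margin. This step's electronic barrier is better taken from ωB97M-V/def2-TZVP, which on the same geometries gives 85.8 kcal/mol.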